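The first partner, `COC(=O)[C:5]#[N+:2][N-:7]C`, is a chain of three reacting atoms. C5 carries a methyl ester group and is drawn with a triple bond to N2, which bears the formal positive charge. N7, at the other end, bears the formal negative charge and a methyl group. The second partner, `N#C/[CH:3]=[CH:8]\C#N`, is an alkene whose two carbon atoms, C3 and C8, each hold one hydrogen and one cyano group, the two cyano groups being drawn on the same side of the double bond.

The product is `COC(=O)[C:5]1=[N:2][N:7](C)[C@@H:8](C#N)[C@H:3]1C#N`. Its ring has five members: C5, N2, N7, C8 and C3. Two bonds form, C5-C3 and N7-C8. In the drawings C5-N2 drops to a double bond, and C3-C8 drops to a single bond. The ester stays on C5, the methyl group on N7, and the two cyano groups end on neighbouring ring carbons. At the transition state the reacting atoms form a ring of five atoms.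

The two ends of the three-atom chain differ: one is a carbon with an ester, the other a nitrogen with a methyl group. The two ends of the alkene are alike. That leaves several things open. How high is the climb? Where on the path does its top lie? Do the two new bonds close side by side, or one after the other?

Two conventions are needed to follow the path. For the energies, energies are given in electronic energy at B3LYP-D3(BJ)/def2-SVP in the gas phase, unless something else is named, and a barrier is counted from the complex of the two partners. For the bonds, bond orders are Wiberg bond orders in the IAO basis.

What is there to look at on the way up? The two gaps between the partners, and what each has acquired in bond order. In the calculation, at 25% of the stretch of the path in which the bonds change the electronic energy at B3LYP-D3(BJ)/def2-SVP in the gas phase is 4.1 kcal/mol above the complex of the two partners, with C5-C3 at 2.26 Å (bond order 0.24), N7-C8 at 2.52 Å (0.17).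

Where is the top? The computed path answers that the transition state lies at 29% of the stretch of the path in which the bonds change. The saddle point corresponds to a barrier of 4.2 kcal/mol in electronic energy above the complex of the two partners at B3LYP-D3(BJ)/def2-SVP in the gas phase. A single-point energy on the same geometry yields a barrier of 6.8 kcal/mol in electronic energy above the complex of the two partners at ωB97M-V/def2-TZVP//B3LYP-D3(BJ)/def2-SVP in the gas phase.

Beyond the top, the same two distances are the thing to watch, each beside its bond order, and the energy relative to the starting complex. Further toward the product, at 49% of the stretch of the path in which the bonds change the electronic energy at B3LYP-D3(BJ)/def2-SVP in the gas phase is 1.0 kcal/mol below the complex of the two partners, with C5-C3 at 1.91 Å (bond order 0.61), N7-C8 at 2.30 Å (0.38).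

There remains the question of sequence between the carbon end and the nitrogen end of the chain. Each new bond has a place on the path where its change reaches the midpoint. By the optimised path, C5-C3 is half changed at 42% of the stretch of the path in which the bonds change, and N7-C8 is half changed at 61% of that stretch. Does the ring then close in separate stages, with a resting place between the two bond formations? According to the profile, the path runs in one stage. Within that course, along the path N7-C8 lags behind C5-C3.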